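`C[N:1]1[C:3](=[O:4])[C:5](=O)[CH:6]=[C:8]1c1ccccc1Cl`

A methyl group sits on N1 and an ortho-chlorophenyl group on C8, and C6, between C8 and C5, bears one hydrogen; the step as drawn is `C[N:1]1[C:3](=[O:4])[C:5](=O)[CH:6]=[C:8]1c1ccccc1Cl>>C/[N:1]=[C:8](\c1ccccc1Cl)[CH:6]=[C:5]=O.[C-:3]#[O+:4]`.

The step drawn here, read from left to right, is a loss of carbon monoxide from a pyrrole-2,3-dione to an imidoylketene.

What is the molecule on the left? It is `C[N:1]1[C:3](=[O:4])[C:5](=O)[CH:6]=[C:8]1c1ccccc1Cl`, a five-membered ring of N1, C3, C5, C6 and C8. C3 carries O4 as a carbonyl oxygen, C5 carries a second carbonyl oxygen, and these two carbonyl carbons are neighbours in the ring. C6 and C8 share the ring's carbon-carbon double bond, and N1 links C8 to C3.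

What stands on the right? There are two separate molecules. The imidoylketene `C/[N:1]=[C:8](/[CH:6]=[C:5]=O)c1ccccc1Cl` is an open chain that runs from N1 through C8 and C6 to C5, and the chain ends in the oxygen on C5. The other molecule, `[C-:3]#[O+:4]`, is carbon monoxide, made of C3 and O4 alone, with a formal minus charge on C3 and a formal plus charge on O4. The imidoylketene carries no formal charge, and neither does the reactant.

Which bonds are gone? N1-C3 breaks and C3-C5 breaks. These two bonds are the ones that held C3 in the ring, and the ring opens as C3 leaves with O4.

Which bonds are new? No pair of atoms becomes bonded that was unbonded on the left. N1-C8 rises to a double bond, C6-C8 drops to a single bond, C5-C6 rises to a double bond, and C3-O4 rises to a triple bond. C5 ends with two double bonds, one to C6 and one to its oxygen.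

By reaction energy is meant the difference between the separate, relaxed molecules of the two sides; only the level of the energy changes: the geometries are those of B3LYP-D3(BJ)/def2-SVP; the energies are electronic, in the gas phase.

This step's reaction energy reads 40.5 kcal/mol at B3LYP-D3(BJ)/def2-SVP and 30.0 kcal/mol at ωB97M-V/def2-TZVP, a shift of -10.5 kcal/mol.

For this class (226 counted steps), the same change of level shifts the reaction energy by -10.5 kcal/mol in the median, by -11.2 kcal/mol to -9.6 kcal/mol in eight of ten; among those counted, this step lies inside that span.

As to a further step of the class, take 10.5 kcal/mol off the value at B3LYP-D3(BJ)/def2-SVP, and the result estimates its reaction energy at ωB97M-V/def2-TZVP, with a margin of 0.9 kcal/mol (how far the span above reaches from its median); what the margin covers is the shift's spread among the counted steps, not the error of either level.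

On this step 40.5 kcal/mol less 10.5 kcal/mol gives 30.0 kcal/mol, which is the value computed at ωB97M-V/def2-TZVP to the tenth.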